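`[H]/N=C(/C)[N:8]([OH:7])[C:4](=C)[CH3:1]`

I start with the ring. Five atoms carry the change at the saddle point: C1, C4, N8, O7 and H7. I read them off `[H]/N=C(/C)[N:8]([OH:7])[C:4](=C)[CH3:1]`. C1 is the methyl carbon on C4. C4 is bonded to N8. N8 bears O7, and O7 bears H7. So H7 and C1 are the two ends of a chain, and the ring closes at the saddle point when H7 reaches across to C1.

Now the bonds. O7-H7 breaks. C1-H7 forms. C1-C4 breaks. The methyl group leaves with the hydrogen as methane, `C`. What stays is `[H]/N=C(/C)[N+:8]([O-:7])=[C:4]=C`. There O7 is drawn with a negative formal charge and N8 with a positive one. N8-C4 rises to a double bond. C4 keeps its double bond to the terminal methylene carbon, so it is drawn with two double bonds. The imine arm on N8 is drawn the same on both sides. I leave it alone.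

That is the step: one molecule in, two molecules out, three sigma bonds changed in one ring. The saddle point and the minima on both sides of it were optimised at B3LYP-D3(BJ)/def2-SVP. Every other level is a single point on those geometries.

Now I need energies, and a convention comes with them: what follows is electronic energy at B3LYP-D3(BJ)/def2-SVP in the gas phase wherever nothing else is named, with each barrier counted from the minimum at the reactant end of the path.

What do I want to know? How high is the climb to this saddle point? How much does the number move when the level changes? And what does the dispersion term do to it?

I take the dispersion term as the opening item. The calculation finds that at B3LYP-D3(BJ)/def2-SVP, in electronic energy, the D3(BJ) dispersion term moves the barrier, counted from the minimum at the reactant end of the path, by 0.3 kcal/mol, which counts as about the same.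

Next I change the level itself. The calculation finds that in electronic energy in the gas phase, the change from B3LYP-D3(BJ)/def2-SVP to M06-2X/def2-TZVP//B3LYP-D3(BJ)/def2-SVP raises the barrier, counted from the minimum at the reactant end of the path, by 5.0 kcal/mol.

One level is left. Here the calculation finds that in electronic energy in the gas phase, the change from B3LYP-D3(BJ)/def2-SVP to ωB97M-V/def2-TZVP//B3LYP-D3(BJ)/def2-SVP raises the barrier, counted from the minimum at the reactant end of the path, by 3.9 kcal/mol.

Those are the shifts. Now the barriers themselves, in the same order of levels. According to the calculation, the barrier in electronic energy above the minimum at the reactant end of the path in the gas phase, always with the saddle point and the minima on both sides as optimised at B3LYP-D3(BJ)/def2-SVP, comes to 73.4 kcal/mol at B3LYP-D3(BJ)/def2-SVP, 73.1 kcal/mol at B3LYP/def2-SVP, 78.4 kcal/mol at M06-2X/def2-TZVP and 77.3 kcal/mol at ωB97M-V/def2-TZVP.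

The other end of the path is still open. Where do the two products lie against the reactant? I go through the levels once again. At the geometry's own level the calculation gives a reaction energy in electronic energy between the minima at the two ends of the path at B3LYP-D3(BJ)/def2-SVP in the gas phase that comes to 43.3 kcal/mol. With the dispersion term left out it gives a reaction energy in electronic energy between the minima at the two ends of the path at B3LYP/def2-SVP//B3LYP-D3(BJ)/def2-SVP in the gas phase that comes to 41.2 kcal/mol. Then comes a reaction energy in electronic energy between the minima at the two ends of the path at M06-2X/def2-TZVP//B3LYP-D3(BJ)/def2-SVP in the gas phase that comes to 46.5 kcal/mol. The closing entry from the calculation is a reaction energy in electronic energy between the minima at the two ends of the path at ωB97M-V/def2-TZVP//B3LYP-D3(BJ)/def2-SVP in the gas phase that comes to 45.9 kcal/mol.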